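Begin at the reactant end of the path, before any bond has started to change. Here is the molecule you are given: `Brc1ccc(/[CH:3]=[CH:9]/[CH2:8][SiH3:5])cc1`. What do you see at its reacting atoms? Read along the chain. C8 is a methylene carbon carrying two hydrogens and the silyl group, whose silicon is Si5 with its three hydrogens. C8 is bonded to C9, and C9 is joined by a double bond to C3. C9 and C3 each carry one hydrogen. C3 also carries the aryl group, a benzene ring with a bromine para to the point of attachment. The double bond is drawn E, and the molecule as drawn has no stereocentre.

Now look at the other end of the path: `Brc1ccc([C@H:3]([SiH3:5])[CH:9]=[CH2:8])cc1`. As drawn, from left to right, this step is a 1,3-silyl shift of an allylsilane.

Where has the silyl group gone? Compare the two drawings atom by atom. Si5 now stands on C3, the carbon that bears the aryl group. C8 has become a terminal methylene carbon, bonded to C9 and to its two hydrogens. Which bonds change, then? Si5-C3 forms. Si5-C8 breaks. C8-C9 rises to a double bond. C9-C3 drops to a single bond. C3 and C8 are both bonded to C9, so the silicon passes from one end of a three-carbon chain to the other.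

What stays put? The three hydrogens stay on Si5, and each hydrogen on carbon stays on its own carbon. The aryl group stays on C3, and the bromine stays on the ring.

What, then, does this step bear at its reacting atoms? On the three-carbon chain, C3 is the one atom with a substituent other than hydrogen, and that substituent is the aryl group. C9 and C8 carry hydrogens alone, and so does Si5 apart from its bond to carbon. In the reactant the double bond is attached directly to the ring. In the product C3 stands between the ring and the double bond. C3 there carries four different groups: a hydrogen, the silyl group, the aryl group and the vinyl group made of C9 and C8. It is a stereocentre, drawn with one configuration.

How far have Si5-C3 and Si5-C8 come at the saddle point, and how high does the path climb?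

How far a bond has come means the share that it has made of its change in Wiberg bond order between the path's two ends; energies are electronic, at B3LYP-D3(BJ)/def2-SVP, in the gas phase, counted from the minimum at the reactant end of the path. This step's barrier is 48.0 kcal/mol and its reaction energy +6.5 kcal/mol. The saddle point has Si5-C3 at 2.34 Å (bond order 0.24) and Si5-C8 at 2.42 Å (bond order 0.21). At the saddle point the two forming and breaking bonds have come 53% of their way on the mean; its class, 45 steps computed alike, has a median of 52%, with eight of ten from 50% to 54%: this step lies at the upper edge of that span, within a point of its end. Of these steps the half with a reaction energy of +4.2 kcal/mol or under has its saddle points at a median of 51%, the other half at 53%: in this class the bonds have come less far at the saddle points of the less uphill steps; this step is of the more uphill half. Its class beside two others computed alike, in the order of their median reaction energies; each gives that median and the median of how far the bonds have come at the saddle points: a 1,3-dipolar cycloaddition of an azimine to an alkyne, 298 steps: -50.3 kcal/mol, 30%; a [2+2] cycloaddition of two ketenes to a cyclobutane-1,3-dione, 68 steps: -27.8 kcal/mol, 39%; this step's class, 45 steps: +4.2 kcal/mol, 52%. Over the steps of this step's class the bond in Si5-C3's place is the further along at the saddle point in 0 of every 100, the one in Si5-C8's place in 100; in 0 the two are level or no call can be made; in this step Si5-C8 is the further along. Eight of ten or more of the steps of this step's class keep within 2 points of its median; allow for as much on a next step of the class; less far the less uphill that next step is.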